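The forecaster thought of one cyclic double hydrogen transfer on seeing these structures, with the nitrogen-nitrogen unit as the reductant and the carbonyl as the acceptor. Let me name the molecules for you: partner A is `[H]/N=C\[NH:6][NH2:3]`, which bears H3, N3, N6 and H6, and partner B is `N[CH:8]=[O:9]`, which bears C8 and O9. Now read the change off the drawings with me. H6 leaves N6 and lands on C8, and H3 leaves N3 and lands on O9. So C8-H6 and O9-H3 form, while H6-N6 and H3-N3 break. N6-N3 rises to a double bond, and C8-O9 drops to a single bond. The reacting atoms form a ring of six atoms at the transition state.

Are the two transfers alike? The forecaster judged them unequal. Moving H3 from nitrogen to oxygen should be an easy proton shift, and moving H6 onto carbon should be the hard, hydride-like part. H3 was therefore expected to stand quite close to O9, while H6 would stay fairly near N6 and yet be clearly stretched. The forecaster reasoned that amide conjugation would make C8 a poor hydride acceptor. A weak driving force was expected as well, since the gain from the conjugated nitrogen-nitrogen double bond should be offset by the lost amide conjugation. From all this the forecaster inferred a definite barrier and definite lengths for H6-N6 and O9-H3, and it judged that the transition state would be central.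

So what does the calculation say? Let us settle the terms for the energies: energies are given in electronic energy at B3LYP-D3(BJ)/def2-SVP in the gas phase, unless something else is named, and a barrier is counted from the separated molecules. How high is the climb? One method gives a barrier of 67.6 kcal/mol in electronic energy above the separated molecules at M06-2X/def2-TZVP//B3LYP-D3(BJ)/def2-SVP in the gas phase. A second method arrives at a barrier of 68.7 kcal/mol in electronic energy above the separated molecules at ωB97M-V/def2-TZVP//B3LYP-D3(BJ)/def2-SVP in the gas phase. The third figure, the one we judge by, is a barrier of 57.8 kcal/mol in electronic energy above the separated molecules at B3LYP-D3(BJ)/def2-SVP in the gas phase. The blind forecast of 37.0 kcal/mol for the barrier in electronic energy above the separated molecules at B3LYP-D3(BJ)/def2-SVP in the gas phase was 20.8 kcal/mol too low.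

Which partner pays for that climb? The electronic distortion energy of partner B at B3LYP-D3(BJ)/def2-SVP in the gas phase, 27.1 kcal/mol, is smaller than that of partner A, 84.4 kcal/mol. Against this stands an electronic interaction energy of -53.7 kcal/mol between the two distorted partners at the transition state at B3LYP-D3(BJ)/def2-SVP in the gas phase. And what of the whole step, from one side to the other? Here the calculation has a reaction energy in electronic energy between the separate, relaxed molecules of the two sides at B3LYP-D3(BJ)/def2-SVP in the gas phase that comes to 40.1 kcal/mol. At this level the step is uphill, and so less favourable than the forecast of a weak driving force suggested.

Now look at the saddle point itself, which carries a single imaginary frequency of 1506i cm-1. Take the bond to oxygen. Start at the product end of the path with O9-H3 measuring 0.97 Å at the product end of the path, then step back to the saddle point, where the optimised structure has O9-H3 measuring 1.11 Å at the transition state. The forecast of 1.20 Å for O9-H3 was 0.09 Å too long, which counts as a hit.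

Turn to the nitrogen that gives up H6. You begin with H6-N6 measuring 1.02 Å at the reactant end of the path, and the saddle point has H6-N6 measuring 1.31 Å at the transition state. The forecast of 1.38 Å for H6-N6 was 0.07 Å too long, which counts as a hit. What about the other bond to nitrogen? H3-N3 at the transition state, 1.39 Å, is longer than H6-N6, 1.31 Å.

Before we read the electrons, a word on terms: charges are IAO charges and bond orders are Wiberg bond orders in the IAO basis. Where has the charge gone at the saddle point? Partner A has given up 0.22 e of charge at the transition state, and partner B has taken up 0.22 e of charge at the transition state. What of the two bonds between the heavy atoms? The computed structure has N6-N3 with a bond order of 1.41 at the transition state and C8-O9 with a bond order of 1.18.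

Finally, where on the path does this structure stand? On average the four forming and breaking bonds stand at 56% of their change in bond order. The blind forecast that the transition state would be central holds: this is a central transition state.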